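Which bonds have to be made here, and which broken? You can read them off the labels in `CO[c:4]1[cH:3][cH:7]o[cH:5]1.C/[CH:8]=[CH:9]/[N+](=O)[O-]>>CO[C:4]1=[CH:3][C@@H:7]2O[C@H:5]1[C@H:9]([N+](=O)[O-])[C@H:8]2C`.

The step drawn here, read from left to right, is a Diels-Alder reaction.

Take the left side. What is the molecule with the labels C3, C4, C5 and C7? It is a methoxyfuran, a five-membered ring of four carbons and one oxygen, with the methoxy group on C4 and the ring oxygen bonded to C5 and C7. Its partner is a nitropropene, with a double bond between C8 and C9. The right side holds one molecule, a bicyclic ether.

What is new there? C7-C8 forms and C5-C9 forms. What is gone? No bond breaks outright. C7-C3 drops to a single bond, C4-C5 drops to a single bond and C8-C9 drops to a single bond, while C3-C4 rises to a double bond. You now find a six-membered ring of carbons, C7, C3, C4, C5, C9 and C8, with the oxygen bridging C5 and C7.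

And what sits at the reacting atoms? C5 and C7 each carry one hydrogen and the ring oxygen. C5 is bonded to the methoxy carbon C4, and C7 to C3, which bears a hydrogen. C8 carries one hydrogen and the methyl group, C9 one hydrogen and the nitro group.

Reaction energies are differences between the separate, relaxed molecules of the two sides; one set of geometries, optimised at B3LYP-D3(BJ)/def2-SVP, serves both levels; the energies are electronic, in the gas phase.

The reaction energy of this step is -16.7 kcal/mol at M06-2X/def2-TZVP, -20.5 kcal/mol at ωB97M-V/def2-TZVP; that is a shift of -3.8 kcal/mol.

Among the 4,069 steps counted for this class, the median shift is -2.7 kcal/mol and eight of ten fall between -4.1 kcal/mol and -1.8 kcal/mol; this step is among those counted and lies inside that span.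

For a further step of this class, the estimate of the reaction energy at ωB97M-V/def2-TZVP is the value at M06-2X/def2-TZVP less 2.7 kcal/mol, usually to within 1.4 kcal/mol, that span's farthest reach from its median; such a margin covers the move from one level to the other and says nothing of the error left at the second.

On this step: -16.7 kcal/mol less 2.7 kcal/mol gives -19.4 kcal/mol, against -20.5 kcal/mol at ωB97M-V/def2-TZVP, a gap of 1.1 kcal/mol, inside the margin.

How often such an estimate holds was counted on some computed cases of the class; for further cases it may hold less often.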